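`COC(=O)C[C:1](CC(=O)OC)=[O+:4][O-:2]`

Look at the drawing with me. C1 carries two methylene groups, and each of those leads on to a methyl ester group, so the two arms on C1 are alike. C1 is doubly bonded to O4, which has a formal positive charge, and O2, bonded to O4, has a formal negative charge. Here is the step: `COC(=O)C[C:1](CC(=O)OC)=[O+:4][O-:2]>>COC(=O)C[C:1]1(CC(=O)OC)[O:4][O:2]1`. What has to change? C1-O2 forms, and C1-O4 drops to a single bond. The product as drawn holds a three-membered ring, and the formal charges are gone. The step drawn here, read from left to right, is a closure of a carbonyl oxide to a dioxirane.

The saddle point and the minima on both sides were optimised at B3LYP-D3(BJ)/def2-SVP, and the other levels you will meet are single points on those geometries. Two questions are open. How high is the barrier at each level? And how much energy does the step release at each level? Barriers are counted from the reactant at its lowest located minimum; unless something else is named they are given in electronic energy, in the gas phase, at B3LYP-D3(BJ)/def2-SVP.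

What happens when you leave the geometry's own level? Begin with the two levels whose names differ from it in the basis set alone. In the calculation, set against B3LYP-D3(BJ)/def2-SVP, B3LYP-D3(BJ)/6-31G(d)//B3LYP-D3(BJ)/def2-SVP lowers the barrier, counted from the reactant at its lowest located minimum, by 1.4 kcal/mol, both in electronic energy in the gas phase. Next in line, set against B3LYP-D3(BJ)/def2-SVP, B3LYP-D3(BJ)/def2-TZVP//B3LYP-D3(BJ)/def2-SVP lowers the barrier, counted from the reactant at its lowest located minimum, by 1.3 kcal/mol, both in electronic energy in the gas phase. Now come two levels with other functionals. Here, set against B3LYP-D3(BJ)/def2-SVP, ωB97M-V/def2-TZVP//B3LYP-D3(BJ)/def2-SVP lowers the barrier, counted from the reactant at its lowest located minimum, by 2.2 kcal/mol, both in electronic energy in the gas phase. Then, set against B3LYP-D3(BJ)/def2-SVP, ωB97X-D/def2-TZVP//B3LYP-D3(BJ)/def2-SVP moves the barrier, counted from the reactant at its lowest located minimum, by 0.2 kcal/mol, which counts as about the same, both in electronic energy in the gas phase.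

And the barriers themselves? The barrier in electronic energy above the reactant at its lowest located minimum in the gas phase, always with the saddle point and the minima on both sides as optimised at B3LYP-D3(BJ)/def2-SVP, comes to 25.0 kcal/mol at B3LYP-D3(BJ)/def2-SVP, 23.6 kcal/mol at B3LYP-D3(BJ)/6-31G(d), 23.7 kcal/mol at B3LYP-D3(BJ)/def2-TZVP, 22.8 kcal/mol at ωB97M-V/def2-TZVP, 26.0 kcal/mol at ωB97X-D/def2-SVP and 24.8 kcal/mol at ωB97X-D/def2-TZVP.

What about the energy of the step as a whole? The calculation arrives at a reaction energy of -19.1 kcal/mol in electronic energy between the separate, relaxed molecules of the two sides at B3LYP-D3(BJ)/def2-SVP in the gas phase. Beside it stands a reaction energy of -20.1 kcal/mol in electronic energy between the separate, relaxed molecules of the two sides at B3LYP-D3(BJ)/6-31G(d)//B3LYP-D3(BJ)/def2-SVP in the gas phase. Then comes a reaction energy of -17.6 kcal/mol in electronic energy between the separate, relaxed molecules of the two sides at B3LYP-D3(BJ)/def2-TZVP//B3LYP-D3(BJ)/def2-SVP in the gas phase. With the next functional you have a reaction energy of -23.5 kcal/mol in electronic energy between the separate, relaxed molecules of the two sides at ωB97M-V/def2-TZVP//B3LYP-D3(BJ)/def2-SVP in the gas phase. The remaining pair is a reaction energy of -23.4 kcal/mol in electronic energy between the separate, relaxed molecules of the two sides at ωB97X-D/def2-SVP//B3LYP-D3(BJ)/def2-SVP in the gas phase and a reaction energy of -22.2 kcal/mol in electronic energy between the separate, relaxed molecules of the two sides at ωB97X-D/def2-TZVP//B3LYP-D3(BJ)/def2-SVP in the gas phase.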